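`N#Cc1cccc([N:2]=[N+:6]=[N-:1])c1.CO/[CH:8]=[CH:7]/C#N`

The bonds to be made are N2-C7 and N1-C8, in `N#Cc1cccc([N:2]=[N+:6]=[N-:1])c1.CO/[CH:8]=[CH:7]/C#N>>CO[C@@H:8]1[N:1]=[N:6][N:2](c2cccc(C#N)c2)[C@H:7]1C#N`. Both new bonds are drawn in the product, and each one joins an end of the azide chain to an end of the carbon-carbon double bond. C7-C8 drops to a single bond, and N2-N6 drops to a single bond. N2 carries the cyano-substituted aryl ring and keeps it. N1 is the terminal nitrogen of the chain, and N6 stands between the two. On the alkene, C7 bears the cyano group and C8 bears the methoxy group, and each keeps its group in the product. Read around the product, N1, N6, N2, C7 and C8 make a five-membered ring, and the formal charges of the azide are gone. As drawn, from left to right, this step is a 1,3-dipolar cycloaddition of an azide to an alkene.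

The saddle point and the minima on both sides were optimised at B3LYP-D3(BJ)/def2-SVP, and every other level here is a single point on those geometries. At the saddle point the reacting atoms form a ring of five atoms. How high is the barrier to this ring, and how far does that number differ from level to level? What does each level say of the energy of the step as a whole?

To begin with the barrier, unless something else is named, barriers are counted from the separated molecules and given in electronic energy, in the gas phase, at B3LYP-D3(BJ)/def2-SVP. The geometry's own level gives a barrier that comes to 19.9 kcal/mol in electronic energy above the separated molecules at B3LYP-D3(BJ)/def2-SVP in the gas phase. The first single point yields a barrier that comes to 24.9 kcal/mol in electronic energy above the separated molecules at B3LYP/6-31G(d)//B3LYP-D3(BJ)/def2-SVP in the gas phase. A change of both functional and basis set brings a barrier that comes to 22.3 kcal/mol in electronic energy above the separated molecules at PBE0-D3(BJ)/def2-TZVP//B3LYP-D3(BJ)/def2-SVP in the gas phase. The third single point comes out with a barrier that comes to 25.7 kcal/mol in electronic energy above the separated molecules at ωB97M-V/def2-TZVP//B3LYP-D3(BJ)/def2-SVP in the gas phase. The last of them gives a barrier that comes to 24.8 kcal/mol in electronic energy above the separated molecules at ωB97X-D/6-311+G(d,p)//B3LYP-D3(BJ)/def2-SVP in the gas phase.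

Now the other end of the path, the product `CO[C@@H]1N=NN(c2cccc(C#N)c2)[C@H]1C#N` against its two starting molecules. The geometry's own level assigns the step a reaction energy that comes to -16.4 kcal/mol in electronic energy between the separate, relaxed molecules of the two sides at B3LYP-D3(BJ)/def2-SVP in the gas phase. The first single point yields a reaction energy that comes to -10.9 kcal/mol in electronic energy between the separate, relaxed molecules of the two sides at B3LYP/6-31G(d)//B3LYP-D3(BJ)/def2-SVP in the gas phase. The second brings a reaction energy that comes to -19.3 kcal/mol in electronic energy between the separate, relaxed molecules of the two sides at PBE0-D3(BJ)/def2-TZVP//B3LYP-D3(BJ)/def2-SVP in the gas phase. From the third comes a reaction energy that comes to -21.0 kcal/mol in electronic energy between the separate, relaxed molecules of the two sides at ωB97M-V/def2-TZVP//B3LYP-D3(BJ)/def2-SVP in the gas phase. The last of them gives a reaction energy that comes to -20.4 kcal/mol in electronic energy between the separate, relaxed molecules of the two sides at ωB97X-D/6-311+G(d,p)//B3LYP-D3(BJ)/def2-SVP in the gas phase.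

What remains is the distance of each barrier from the one on which the geometry was found, taken in the same order of levels. For the first single point, with B3LYP-D3(BJ)/def2-SVP as the reference, B3LYP/6-31G(d)//B3LYP-D3(BJ)/def2-SVP gives a barrier, counted from the separated molecules, that is 5.0 kcal/mol higher, in electronic energy in the gas phase. For the second, with B3LYP-D3(BJ)/def2-SVP as the reference, PBE0-D3(BJ)/def2-TZVP//B3LYP-D3(BJ)/def2-SVP gives a barrier, counted from the separated molecules, that is 2.4 kcal/mol higher, in electronic energy in the gas phase. For the third, with B3LYP-D3(BJ)/def2-SVP as the reference, ωB97M-V/def2-TZVP//B3LYP-D3(BJ)/def2-SVP gives a barrier, counted from the separated molecules, that is 5.8 kcal/mol higher, in electronic energy in the gas phase. For the last, with B3LYP-D3(BJ)/def2-SVP as the reference, ωB97X-D/6-311+G(d,p)//B3LYP-D3(BJ)/def2-SVP gives a barrier, counted from the separated molecules, that is 4.9 kcal/mol higher, in electronic energy in the gas phase.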